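I start with what is drawn. One partner is `Fc1cccc([C:8]#[N+:1][O-:2])c1`. Its carbon C8 hangs on a benzene ring that carries a fluorine at the meta position. C8 is triply bonded to N1, which is drawn with a positive charge. N1 is bonded to O2, which is drawn with a negative charge.

The other partner is `C/[CH:6]=[CH:5]/C=O`. C6 bears a methyl group. C5 bears the aldehyde group. C5 and C6 share a double bond, drawn trans.

Now the product, `C[C@H:6]1[O:2][N:1]=[C:8](c2cccc(F)c2)[C@@H:5]1C=O`. I trace it atom by atom. C8 is bonded to C5. O2 is bonded to C6. So two bonds form: C8-C5 forms, and O2-C6 forms. C8-N1 drops to a double bond. C5-C6 drops to a single bond. The product holds a ring of five atoms as drawn, with the aldehyde group on C5 next to the aryl-bearing C8, and the methyl group on C6 next to O2.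

At the saddle point the reacting atoms form a ring of five atoms, and the aldehyde's carbonyl group is s-trans to the reacting C5-C6 double bond. That saddle point and the minima on both sides were optimised at B3LYP-D3(BJ)/def2-SVP in the gas phase. Each other level is a single point on those geometries.

What do I want to know? How high is the barrier at the geometry's own level? What does each of the other two levels make of it? And how much energy does the ring closure set free at each?

I fix the convention before any number: energies are given in electronic energy at B3LYP-D3(BJ)/def2-SVP in the gas phase, unless something else is named, and a barrier is counted from the separated molecules.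

Barriers come next. At the geometry's own level I find a barrier of 5.6 kcal/mol in electronic energy above the separated molecules at B3LYP-D3(BJ)/def2-SVP in the gas phase. The second level yields a barrier of 9.0 kcal/mol in electronic energy above the separated molecules at PBE0-D3(BJ)/def2-TZVP//B3LYP-D3(BJ)/def2-SVP in the gas phase. The third level yields a barrier of 11.4 kcal/mol in electronic energy above the separated molecules at ωB97X-D/6-311+G(d,p)//B3LYP-D3(BJ)/def2-SVP in the gas phase.

Now the reaction energies, in the same order of levels. The calculation finds a -39.6 kcal/mol reaction energy in electronic energy between the separate, relaxed molecules of the two sides at B3LYP-D3(BJ)/def2-SVP in the gas phase. Next stands a -42.7 kcal/mol reaction energy in electronic energy between the separate, relaxed molecules of the two sides at PBE0-D3(BJ)/def2-TZVP//B3LYP-D3(BJ)/def2-SVP in the gas phase. Then comes a -43.3 kcal/mol reaction energy in electronic energy between the separate, relaxed molecules of the two sides at ωB97X-D/6-311+G(d,p)//B3LYP-D3(BJ)/def2-SVP in the gas phase.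

Only the shifts of the barrier remain. Set against B3LYP-D3(BJ)/def2-SVP, PBE0-D3(BJ)/def2-TZVP//B3LYP-D3(BJ)/def2-SVP raises the barrier, counted from the separated molecules, by 3.3 kcal/mol, both in electronic energy in the gas phase. Set against B3LYP-D3(BJ)/def2-SVP, ωB97X-D/6-311+G(d,p)//B3LYP-D3(BJ)/def2-SVP raises the barrier, counted from the separated molecules, by 5.8 kcal/mol, both in electronic energy in the gas phase.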